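`C1CO[B:9]([CH2:3][CH:6]=[CH2:1])O1.C=C[CH:8]=[O:5]`

Which bonds change in the step below, how far does its barrier differ between two kinds of calculation on one set of geometries, does the step go with its class, and what is to be allowed for on a next step of that class?

An allyl group and two ring oxygens sit on boron B9, and a vinyl group and a hydrogen sit on the carbonyl carbon C8, in `C1CO[B:9]([CH2:3][CH:6]=[CH2:1])O1.C=C[CH:8]=[O:5]>>C=C[C@@H:8]([CH2:1][CH:6]=[CH2:3])[O:5][B:9]1OCCO1`. As drawn, from left to right, this step is an allylboration of an aldehyde.

The boron partner is a cyclic ester: B9 lies in a five-membered ring with its two oxygens and the two methylene carbons that link them, and this ring is drawn unchanged on both sides. The allyl chain runs from C3, the methylene carbon on boron, through C6 to the terminal methylene carbon C1, with the double bond between C6 and C1. The aldehyde is acrolein: its carbonyl oxygen O5 is double-bonded to C8, and the vinyl group on C8 is also drawn unchanged on both sides.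

Two bonds form: C1-C8 joins the terminal carbon of the allyl chain to the carbonyl carbon, and B9-O5 joins boron to the carbonyl oxygen. One bond breaks: C3-B9. C6-C3 rises to a double bond, C1-C6 drops to a single bond, and O5-C8 drops to a single bond. At the saddle point, the reacting atoms B9, C3, C6, C1, C8 and O5 form a ring of six atoms with a boat shape. In the product, C8 is a stereocentre bearing the vinyl group, a hydrogen, O5 and C1; C3 is a terminal methylene carbon; and B9 bears three oxygens.

Barriers from the separated molecules, in electronic energy, in the gas phase, on geometries optimised at B3LYP-D3(BJ)/def2-SVP. This step's barrier is 15.9 kcal/mol at B3LYP/def2-SVP and 7.4 kcal/mol at B3LYP-D3(BJ)/def2-SVP: it moves by -8.5 kcal/mol. In its class, 56 steps computed alike, the same change comes to -9.0 kcal/mol in the median and to between -10.0 kcal/mol and -7.9 kcal/mol in eight of ten: this step lies inside that span. What to allow for on a next step of this class computed alike: 1.1 kcal/mol around the barrier at B3LYP/def2-SVP with the class's median added, as in eight of ten or more of these steps. Held against this step: the sum, 6.9 kcal/mol, lies 0.5 kcal/mol from the barrier at B3LYP-D3(BJ)/def2-SVP, 7.4 kcal/mol: inside the allowance. With the geometries unchanged, a better level, ωB97M-V/def2-TZVP, gives this step a barrier of 15.0 kcal/mol.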